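Look at what sits on and next to the reacting atoms in this step: `CC(C)O[C:8](=[O:2])[CH:5]=[C:6]=[O:4].[CH2:1]=[O:10]>>CC(C)O[C:8]1=[CH:5][C:6](=[O:4])[O:10][CH2:1][O:2]1`. As drawn, from left to right, this step is a [4+2] cycloaddition of an alpha-oxoketene with a carbonyl compound to a 1,3-dioxin-4-one. What do you have on the left? One partner, `CC(C)O[C:8](=[O:2])[CH:5]=[C:6]=[O:4]`, is an isopropyl ester: C8 is its carbonyl carbon, O2 its carbonyl oxygen, and the isopropoxy group sits on C8. Next to C8 you find C5, which bears one hydrogen, and C5 belongs to the ketene unit that runs on to C6 and O4. The other partner, `[CH2:1]=[O:10]`, is formaldehyde, with C1 as its methylene carbon, bearing two hydrogens, and O10 as its oxygen. And on the right? There you have one molecule, `CC(C)O[C:8]1=[CH:5][C:6](=[O:4])[O:10][CH2:1][O:2]1`, with a six-membered ring. Which bonds are new? Two bonds form: O2-C1 joins the ester's carbonyl oxygen to the methylene carbon of formaldehyde, and C6-O10 joins the central ketene carbon to the oxygen of formaldehyde. Which are gone? The drawing breaks no bond outright, and no atom leaves; the change lies in the double bonds. O2-C8 drops to a single bond. C5-C6 drops to a single bond. C1-O10 drops to a single bond. C8-C5 rises to a double bond, inside the ring. The geometries, the harmonic frequencies and the energies all come from one level, B3LYP-D3(BJ)/def2-SVP in the gas phase; both reaction energies are taken between the separate, relaxed molecules of the two sides, the reactant side's energy being taken off the product side's; in this class two molecules become one. A correction of +6.5 kcal/mol leads from this step's reaction energy of -24.0 kcal/mol in electronic energy to -17.5 kcal/mol with zero-point energy. Zero-point energy is what vibrations hold even at absolute zero; where two molecules join, part of their translation and rotation turns into new vibrations, which add to the product side's zero-point energy. Leaving the class aside and counting all 22,029 computed steps in which two molecules become one, none larger than 28 non-hydrogen atoms, the median of the corrections is +4.5 kcal/mol and four in five fall between +3.4 kcal/mol and +5.6 kcal/mol; a step of an unknown class can go by this: add 4.5 kcal/mol to its electronic reaction energy, give or take 1.1 kcal/mol. That margin comes from the classes counted, most of them cycloadditions, and holds less often outside them. Counting this class alone, 473 steps give a median correction of +5.1 kcal/mol, four in five between +4.4 kcal/mol and +6.4 kcal/mol; this step's own correction lies over that range. The reaction energy with zero-point energy of a further step of this class is estimated by its electronic reaction energy plus 5.1 kcal/mol, the margin being 1.3 kcal/mol, as far as that range reaches from the median; the two margins come from how far the corrections scatter; the error of the level itself is in neither. On this step, by the count of molecules alone, -24.0 kcal/mol plus 4.5 kcal/mol gives -19.5 kcal/mol, 2.0 kcal/mol from the computed -17.5 kcal/mol: outside the count's margin of 1.1 kcal/mol. With the class known, -24.0 kcal/mol plus 5.1 kcal/mol comes to -18.9 kcal/mol, which leaves 1.4 kcal/mol to the computed -17.5 kcal/mol, outside the class's margin of 1.3 kcal/mol; the nearer estimate is the class's.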